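I start at the reactant end, with both partners whole. One is `C[C:6]#[N+:2][O-:9]`. Its chain runs methyl, C6, N2, O9, with a formal plus on N2 and a formal minus on O9. The other is `COC(=O)[C:5](F)=[CH2:4]`. Its double bond joins C5 and C4. C5 bears the fluorine and the ester group. C4 is a plain methylene end.

Now the product, `COC(=O)[C@:5]1(F)[C:6](C)=[N:2][O:9][CH2:4]1`. I trace its ring: C5, C6, N2, O9, C4, and back to C5. That is a ring of five atoms. I read off what must happen. C6-C5 forms. O9-C4 forms. C6-N2 drops to a double bond. C5-C4 drops to a single bond. C5 ends up with four different neighbours, so it is a stereocentre.

I write the whole step once, to keep the labels straight: `C[C:6]#[N+:2][O-:9].COC(=O)[C:5](F)=[CH2:4]>>COC(=O)[C@:5]1(F)[C:6](C)=[N:2][O:9][CH2:4]1`. The reacting atoms at the saddle point make a ring of five atoms, and the ester carbonyl is s-cis to the reacting C5-C4 double bond.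

What is open? Where on the path does the transition state lie? How high is it? Do the two new bonds change together or one after the other? Does the path hold any stop on the way?

I need conventions before any value. On bonds, the bond orders are of Wiberg's kind, in the IAO basis. On energies, energies are given in electronic energy at B3LYP-D3(BJ)/def2-SVP in the gas phase, unless something else is named, and a barrier is counted from the complex of the two partners.

I walk forward and stop at the top of the profile. What I look at there is the two gaps that have to close, from C6 to C5 and from O9 to C4. In the calculation, at 38% of the stretch of the path in which the bonds change the electronic energy at B3LYP-D3(BJ)/def2-SVP in the gas phase is 16.5 kcal/mol above the complex of the two partners, with C6-C5 at 2.19 Å (bond order 0.29), O9-C4 at 2.16 Å (0.30). As for its place, the transition state comes at 38% of the stretch of the path in which the bonds change. Judged by how far the bond changes have come, the transition state is early.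

Which of the two new bonds has come further at this spot? The computed bond orders settle it: at the transition state, O9-C4 and C6-C5 are about equally far along.

Now the height. The geometry's own level yields a barrier of 16.5 kcal/mol in electronic energy above the complex of the two partners at B3LYP-D3(BJ)/def2-SVP in the gas phase. The second level, on the same geometry, has a barrier of 18.3 kcal/mol in electronic energy above the complex of the two partners at ωB97M-V/def2-TZVP//B3LYP-D3(BJ)/def2-SVP in the gas phase.

Is there a stop anywhere past the top? The path runs in one stage.

I go on toward the product side. I want the spot where each new bond reaches its midpoint. For the carbon-carbon bond, C6-C5 is half changed at 53% of the stretch of the path in which the bonds change. For the carbon-oxygen bond, O9-C4 is half changed at 53% of that stretch.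

One thing is left to look at: the ring at the product end of the stretch, again through the same two contacts and the energy. Here the optimised path says that at 99% of the stretch of the path in which the bonds change the electronic energy at B3LYP-D3(BJ)/def2-SVP in the gas phase is 25.5 kcal/mol below the complex of the two partners, with C6-C5 at 1.58 Å (bond order 0.91), O9-C4 at 1.58 Å (0.87).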